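In `C[C:5](=O)[N:6](C)/[C:8](C)=[N:7]/c1ccncc1>>C[C:5](=O)[N:7](c1ccncc1)/[C:8](C)=[N:6]/C` the bond C5-N7 has to be made and the bond C5-N6 has to be broken. Alongside them, N6-C8 rises to a double bond and C8-N7 drops to a single bond. C5 carries its methyl group and its carbonyl oxygen on both sides of the arrow, so the acetyl group passes whole from N6 to N7. N6 keeps its methyl group, N7 keeps its pyridine ring, and C8 keeps its methyl group and stays bonded to both nitrogens.

The step drawn here, read from left to right, is a 1,3-shift of an acyl group between the two nitrogens of an amidine.

How high is the saddle point of this step? The saddle point and the minima on both sides were optimised at B3LYP-D3(BJ)/def2-SVP, and each other level below is a single point on those structures. Unless something else is named, an energy here is an electronic energy at B3LYP-D3(BJ)/def2-SVP in the gas phase, and a barrier is counted from the reactant at its lowest located minimum. For this shift of the acetyl group the calculation gives a barrier of 30.4 kcal/mol in electronic energy above the reactant at its lowest located minimum at B3LYP-D3(BJ)/def2-SVP in the gas phase.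

And what separates the two sides of the arrow? The step as a whole carries a 7.6 kcal/mol reaction energy in electronic energy between the separate, relaxed molecules of the two sides at B3LYP-D3(BJ)/def2-SVP in the gas phase.

What does M06-2X/6-31G(d) make of the same structures? Single points on them give a barrier of 34.0 kcal/mol in electronic energy above the reactant at its lowest located minimum at M06-2X/6-31G(d)//B3LYP-D3(BJ)/def2-SVP in the gas phase. For the two sides of the arrow they give a 7.7 kcal/mol reaction energy in electronic energy between the separate, relaxed molecules of the two sides at M06-2X/6-31G(d)//B3LYP-D3(BJ)/def2-SVP in the gas phase. How large is the shift against the level of the geometry? Set against B3LYP-D3(BJ)/def2-SVP, M06-2X/6-31G(d)//B3LYP-D3(BJ)/def2-SVP raises the barrier, counted from the reactant at its lowest located minimum, by 3.6 kcal/mol, both in electronic energy in the gas phase.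

Now the basis set changes: what stands at M06-2X/def2-TZVP? The saddle point now lies at a barrier of 33.1 kcal/mol in electronic energy above the reactant at its lowest located minimum at M06-2X/def2-TZVP//B3LYP-D3(BJ)/def2-SVP in the gas phase. The step as a whole carries a 7.6 kcal/mol reaction energy in electronic energy between the separate, relaxed molecules of the two sides at M06-2X/def2-TZVP//B3LYP-D3(BJ)/def2-SVP in the gas phase. And the shift for this pair of levels? Set against B3LYP-D3(BJ)/def2-SVP, M06-2X/def2-TZVP//B3LYP-D3(BJ)/def2-SVP raises the barrier, counted from the reactant at its lowest located minimum, by 2.7 kcal/mol, both in electronic energy in the gas phase.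

One more functional remains, on that same basis set: what does ωB97M-V/def2-TZVP give? For the passage of the acetyl group the single points give a barrier of 31.9 kcal/mol in electronic energy above the reactant at its lowest located minimum at ωB97M-V/def2-TZVP//B3LYP-D3(BJ)/def2-SVP in the gas phase. Between the two sides of the arrow they give a 6.8 kcal/mol reaction energy in electronic energy between the separate, relaxed molecules of the two sides at ωB97M-V/def2-TZVP//B3LYP-D3(BJ)/def2-SVP in the gas phase. What is left to settle is the shift for this last level. Set against B3LYP-D3(BJ)/def2-SVP, ωB97M-V/def2-TZVP//B3LYP-D3(BJ)/def2-SVP raises the barrier, counted from the reactant at its lowest located minimum, by 1.5 kcal/mol, both in electronic energy in the gas phase.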